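`C/[CH:6]=[N+:7](/C)[O-:8].C/[CH:5]=[CH:2]/CO>>C[C@H:6]1[N:7](C)[O:8][C@@H:5](C)[C@@H:2]1CO`

`C/[CH:6]=[N+:7](/C)[O-:8].CO/[CH:2]=[CH:5]/C>>CO[C@H:2]1[C@H:6](C)[N:7](C)[O:8][C@@H:5]1C`

One class holds both reactions shown: taken from left to right as drawn, either one is a 1,3-dipolar cycloaddition of a nitrone to an alkene.

One swap separates the two drawings: the hydroxymethyl member carries a hydroxymethyl group on C2, where the methoxy member carries a methoxy group. Left-hand side, for both: the same nitrone, with C6 doubly bonded to N7, N7 carrying the formal plus charge and O8 the formal minus charge, and next to it an alkene with its double bond between C2 and C5. Right-hand side, for both: one neutral molecule, a five-membered ring running C6, N7, O8, C5, C2 and back to C6. Two bonds form: C6-C2 and O8-C5. C6-N7 drops to a single bond, C2-C5 drops to a single bond, and the formal charges on N7 and O8 are gone. Note for later: the varied group sits right on C2, one of the atoms whose bonds change, on both sides of the arrow. On the left C2 is an alkene carbon; on the right it is a ring carbon, bonded to C6 and C5. In the methoxy member the group's oxygen is the atom attached to C2; in the hydroxymethyl member a carbon is attached to C2, with the oxygen on that carbon.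

The same structures, those optimised at B3LYP-D3(BJ)/def2-SVP, are used at both levels; neither the kind of energy nor the medium changes: each number is an electronic reaction energy in the gas phase; lower means more negative or less positive, and a lower member is named only where the two differ by more than 1.0 kcal/mol; both reaction energies are defined alike: the difference between the separate, relaxed molecules of the two sides, with the left-hand side subtracted.

For the reaction energy at B3LYP/def2-SVP the calculation returns -21.2 kcal/mol for the hydroxymethyl member and -19.8 kcal/mol for the methoxy member, so that the hydroxymethyl member lies 1.4 kcal/mol lower.

The hydroxymethyl member's reaction energy at B3LYP-D3(BJ)/def2-SVP amounts to -29.3 kcal/mol, the methoxy member's to -26.5 kcal/mol: a difference of 2.8 kcal/mol, and the hydroxymethyl member lies lower.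

The difference, the methoxy member's reaction energy less the hydroxymethyl member's, is what a formal exchange would cost or give: the methoxy member's reaction forwards together with the hydroxymethyl member's backwards.

From B3LYP/def2-SVP to B3LYP-D3(BJ)/def2-SVP, -8.1 kcal/mol is the shift of the hydroxymethyl member's reaction energy and -6.7 kcal/mol that of the methoxy member's; the difference between the two changes by 1.4 kcal/mol, from +1.4 kcal/mol to +2.8 kcal/mol.

For 542 counted pairs from 654 reactions of the class, a pair's difference changes by a median of 0.6 kcal/mol, against 7.2 kcal/mol for a reaction energy alone, both as sizes; in eight pairs out of ten the change is 1.2 kcal/mol or less; of 382 pairs with a lower member at B3LYP/def2-SVP, that member is still the lower at B3LYP-D3(BJ)/def2-SVP in 344, the other one in 2, and the call is too close in 36; this pair is one of the pairs counted for the class.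

Looking ahead to the next pair of this class, the difference at B3LYP/def2-SVP serves as the estimate at B3LYP-D3(BJ)/def2-SVP, to within 1.2 kcal/mol eight times out of ten; of the 382 ranked pairs the ranking survives in 344; one reaction energy alone shifts by 7.2 kcal/mol in the median, at least double the 0.6 kcal/mol of a difference; what is measured is the change of level, not the error of either level.

Carried over unchanged, this pair's difference would be off by 1.4 kcal/mol, outside the 1.2 kcal/mol allowed; the hydroxymethyl member stays the lower member, at B3LYP/def2-SVP and at B3LYP-D3(BJ)/def2-SVP.

How often such an estimate holds was counted on some computed cases of the class; for further cases it may hold less often.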